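The first molecule, `c1ccc([N-:3][N+:1]#[CH:5])cc1`, is a chain of three atoms: a phenyl group sits on N3, a single hydrogen sits on C5, and N1 stands between them. N3 bears the formal negative charge and N1 the formal positive charge. The second molecule, `CCC[CH:8]=[CH2:2]`, is a terminal alkene: C8 carries the propyl group and C2 is a bare methylene end.

Each end of the chain can reach each end of the alkene, and that gives two ways of closing a ring. In the substituted carbon at nitrogen path, drawn as `c1ccc([N-:3][N+:1]#[CH:5])cc1.CCC[CH:8]=[CH2:2]>>CCC[C@H:8]1[N:3](c2ccccc2)[N:1]=[CH:5][CH2:2]1`, C5-C2 forms and N3-C8 forms, and the carbon with the propyl group ends up bonded to the nitrogen with the phenyl group. In the substituted carbon at carbon path, drawn as `c1ccc([N-:3][N+:1]#[CH:5])cc1.CCC[CH:8]=[CH2:2]>>CCC[C@@H:8]1[CH:5]=[N:1][N:3](c2ccccc2)[CH2:2]1`, C5-C8 forms and N3-C2 forms, and the carbon with the propyl group ends up bonded to C5. Both products are five-membered rings built from C5, N1, N3, C2 and C8. On both paths the triple bond C5-N1 drops to a double bond, and the double bond between C2 and C8 drops to a single bond.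

What can the structures alone suggest about the choice between these two rings? The forecaster reasoned that the filled orbital of the alkene meeting the empty orbital of the chain would control the orientation. It expected the empty orbital to be concentrated on C5. It expected the filled orbital to be concentrated on C2, since the propyl group should push density away from C8. Matching the two largest coefficients would join C5 to C2. The forecaster expected that the substituted carbon at nitrogen path would have the lower barrier. The forecaster thought that the propyl group would polarize the alkene only weakly. It reasoned that this weak polarization would set the size of the gap between the two barriers.

Unless something else is named, an energy here is an electronic energy at ωB97M-V/def2-TZVP on geometries from B3LYP-D3(BJ)/def2-SVP in the gas phase and a barrier is counted from the separated molecules. On the two barriers, the blind forecast that the substituted carbon at nitrogen path would have the lower barrier holds: the barrier in electronic energy above the separated molecules at ωB97M-V/def2-TZVP//B3LYP-D3(BJ)/def2-SVP in the gas phase on the substituted carbon at nitrogen path, 5.7 kcal/mol, is lower than that on the substituted carbon at carbon path, 7.7 kcal/mol. The blind forecast of 2.5 kcal/mol for the gap by which the substituted carbon at nitrogen path would lie below the other, both barriers taken in electronic energy above the separated molecules at ωB97M-V/def2-TZVP//B3LYP-D3(BJ)/def2-SVP in the gas phase, came out 0.5 kcal/mol too large, which counts as a hit.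

Which path does the calculation favour? The substituted carbon at nitrogen path is favoured over the substituted carbon at carbon path, of the paths computed, and the barrier in electronic energy above the separated molecules at ωB97M-V/def2-TZVP//B3LYP-D3(BJ)/def2-SVP in the gas phase of the substituted carbon at nitrogen path lies 2.0 kcal/mol below that of the substituted carbon at carbon path.

The two products come next. The reaction energy in electronic energy between the separate, relaxed molecules of the two sides at ωB97M-V/def2-TZVP//B3LYP-D3(BJ)/def2-SVP in the gas phase on the substituted carbon at carbon path, -68.6 kcal/mol, and that on the substituted carbon at nitrogen path, -69.5 kcal/mol, are about the same.

That leaves the two transition states, each with a ring of five reacting atoms. By bond order is meant the Wiberg bond order in the IAO basis, at B3LYP-D3(BJ)/def2-SVP. Take the pair C5-C2 and N3-C8: C5-C2 has made 26% of its change in bond order at the transition state of the substituted carbon at nitrogen path, and N3-C8 has made 17% of its change in bond order. Then comes the pair C5-C8 and N3-C2: C5-C8 has made 25% of its change in bond order at the transition state of the substituted carbon at carbon path, and N3-C2 has made 19% of its change in bond order. Set side by side, the mean share of their change in bond order that the two forming bonds have made at the transition state of the substituted carbon at carbon path, 22%, and that at the transition state of the substituted carbon at nitrogen path, 21%, are about the same. The transition state is early in both paths.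

A further question is the balance between the two forming bonds. The synchronicity at the transition state of the substituted carbon at carbon path, 0.86, is larger than that at the transition state of the substituted carbon at nitrogen path, 0.79.

One comparison remains, on the same two paths. The barrier in electronic energy above the separated molecules at B3LYP-D3(BJ)/def2-SVP in the gas phase on the substituted carbon at nitrogen path, 1.9 kcal/mol, is lower than that on the substituted carbon at carbon path, 4.3 kcal/mol.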